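`COc1cccc([C:4]#[C:9][CH2:7][N+:1](C)(C)[O-:2])c1>>COc1cccc([C:4](=[C:9]=[CH2:7])[O:2][N:1](C)C)c1`

`C[N+:1](C)([O-:2])[CH2:7][C:9]#[C:4]c1ccc(C#N)cc1>>C[N:1](C)[O:2][C:4](c1ccc(C#N)cc1)=[C:9]=[CH2:7]`

One class holds both reactions shown: taken from left to right as drawn, either one is a [2,3] shift of propargylamine N-oxides to O-allenyl hydroxylamines.

In the 3-methoxyphenyl member and the 4-cyanophenyl member alike, the bonds that change run between the same five atoms: N1, O2, C4, C7 and C9. The left-hand side of each reaction is one molecule with two formal charges. N1 is positive and carries two methyl groups, the negative O2 and the methylene carbon C7. C7 is joined to C9, and C9 is joined to C4 by a triple bond. The right-hand side is again one molecule, this time with no formal charges. An allene runs from the methylene end C7 through C9 to C4, and C4 carries O2, which is bonded to N1. The right-hand side has the new bond C4-O2, and C7-N1 is gone. C9-C7 rises to a double bond, and C4-C9, triple on the left-hand side, is double on the right-hand side. The one group that is changed is the aryl group on C4: 3-methoxyphenyl in one member, 4-cyanophenyl in the other. On both sides of each reaction this group sits directly on C4, an atom whose bonds change. Within the ring, the methoxy group of the 3-methoxyphenyl member stands meta to the ring carbon bonded to C4, and the cyano group of the 4-cyanophenyl member stands para to that carbon.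

Lower means more negative or less positive, and a lower member is named only where the two differ by more than 1.0 kcal/mol; for both members the reaction energy is taken between the reactant and the product, each at its lowest located minimum, right-hand side less left-hand side; the four numbers rest on the structures optimised in the gas phase; the four reaction energies are electronic energies, computed at B3LYP-D3(BJ)/def2-SVP.

The 3-methoxyphenyl member's reaction energy in the gas phase amounts to -19.0 kcal/mol, the 4-cyanophenyl member's to -20.7 kcal/mol: the 4-cyanophenyl member is lower in reaction energy by 1.7 kcal/mol.

The 3-methoxyphenyl member has a reaction energy of -11.5 kcal/mol in a conductor-like polarizable continuum model of acetonitrile, the 4-cyanophenyl member one of -12.7 kcal/mol: the 4-cyanophenyl member is lower in reaction energy by 1.2 kcal/mol.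

The difference, the 4-cyanophenyl member's reaction energy less the 3-methoxyphenyl member's, is itself a reaction energy: that of a formal exchange, the 4-cyanophenyl member's reaction run forwards and the 3-methoxyphenyl member's run backwards.

The 3-methoxyphenyl member's reaction energy shifts by +7.5 kcal/mol between the gas phase and the conductor-like model of acetonitrile; the 4-cyanophenyl member's shifts by +8.0 kcal/mol; the difference between the two changes by 0.5 kcal/mol, from -1.7 kcal/mol to -1.2 kcal/mol.

In this class, where 46 pairs of 36 reactions are counted, the median shift of a reaction energy is 6.5 kcal/mol in size, the median change of a difference 0.4 kcal/mol; eight in ten differences change by 0.9 kcal/mol or less; for the 25 pairs that can be ranked in the gas phase, the ranking in the conductor-like model of acetonitrile is the same in 22, reversed in none and too close to call in 3; this pair was itself counted for the class.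

On a further pair from this class, the difference in the conductor-like model of acetonitrile can be put equal to the one in the gas phase, a rule that is off by 0.9 kcal/mol or less eight times out of ten; of the 25 ranked pairs the ranking survives in 22; a difference changes by 0.4 kcal/mol in the median, a reaction energy on its own shifts by 6.5 kcal/mol: at least twice as much; whether the continuum model is right in itself, these counts do not say.

This pair's own difference changes by 0.5 kcal/mol between the two settings, within the rule's 0.9 kcal/mol; the 4-cyanophenyl member stays the lower member, in the gas phase and in the conductor-like model of acetonitrile.

How often such an estimate holds was counted on some computed cases of the class; for further cases it may hold less often.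

B3LYP-D3(BJ)/def2-SVP puts the gas-phase reaction energies too low: on the same geometries ωB97M-V/def2-TZVP gives -12.9 kcal/mol for the 3-methoxyphenyl member and -14.9 kcal/mol for the 4-cyanophenyl member.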